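`[CH:1]#[N+:4][NH-:7].COC[C:6](C)=[CH2:2]`

Five atoms make up the ring in which the bonds change at the transition state: C1, N4 and N7 from one molecule, C2 and C6 from the other. The whole reaction, with these atoms labelled, is `[CH:1]#[N+:4][NH-:7].COC[C:6](C)=[CH2:2]>>COC[C@@:6]1(C)[CH:1]=[N:4][NH:7][CH2:2]1`.

The three-atom partner, `[CH:1]#[N+:4][NH-:7]`, is an open chain of one carbon and two nitrogens. C1 carries one hydrogen and no other group. N4, the middle atom, bears the formal positive charge and no hydrogen. N7, at the far end of the chain, bears the formal negative charge and one hydrogen.

The other molecule, `COC[C:6](C)=[CH2:2]`, is an ether whose two unsaturated carbons are C6 and C2. C2 is a methylene end with two hydrogens and no other group. C6 bears two groups, a methyl group and a methoxymethyl group, and the ether oxygen stands in the second of these, one carbon away from C6.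

In the reaction C1-C6 forms, joining the carbon end of the chain to the substituted carbon, and N7-C2 forms, joining the nitrogen end of the chain to the methylene end. C6-C2 drops to a single bond. C1-N4, a triple bond as drawn in the reactant, stands as a double bond in the product.

The product, `COC[C@@:6]1(C)[CH:1]=[N:4][NH:7][CH2:2]1`, is a neutral ring of five atoms with its two nitrogens adjacent. Going round the ring from C6, the atoms run C1, N4, N7, C2. C1 still carries its one hydrogen, and N7 its one hydrogen. C2 is now a ring methylene between N7 and C6. The methyl and methoxymethyl groups both stay on C6, which has four carbon neighbours in the product and is its one stereocentre, drawn with a single configuration.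

As drawn, this reaction is a 1,3-dipolar cycloaddition of a nitrile imine to an alkene; a card of that class is counted over 33 such reactions that we have computed ourselves, each with a path that joins its two ends; all of them are computed here along the path that bonds the substituted carbon of the alkene to the carbon end of the dipole, and pair a nitrile imine with a 1,1-disubstituted alkene, allene, a doubly activated cyclic alkene or a doubly activated open-chain alkene. At ωB97M-V/def2-TZVP//B3LYP-D3(BJ)/def2-SVP in the gas phase, all energies are electronic; a barrier counts from the separated molecules. On the card the middle eight tenths of the barriers run from 3.4 kcal/mol to 11.7 kcal/mol, around a median of 7.8 kcal/mol. Tried on its own members, each left out in turn, the median of the others misses the calculated barrier by 3.2 kcal/mol on the mean; 39% of these estimates lie within two kcal/mol. For this reaction the estimate, the median of the other members, is 7.7 kcal/mol. Computed for this reaction itself, the barrier is 8.4 kcal/mol. This barrier lies inside the span in which eight of ten of the card's barriers lie. The estimate came out 0.7 kcal/mol too low, a miss smaller than the card's mean error of 3.2 kcal/mol. At the saddle point, for C1-C6 the card's middle eight tenths run from 2.29 Å to 2.45 Å, the card's estimate is 2.35 Å, the calculated length 2.30 Å; for N7-C2 the card's middle eight tenths run from 2.18 Å to 2.43 Å, the card's estimate is 2.36 Å, the calculated length 2.40 Å. The saddle point is early, judged by how far the bond changes have come.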